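Let us start with what stands on the board before anyone computes anything. On the left we draw `Fc1ccc([C:8]#[N+:4][CH2-:6])cc1`, and on the right `COC(=O)OC[C:2]#[CH:3]`. In the left molecule C8 carries the fluorophenyl ring and is bonded to N4, which bears the formal positive charge. N4 is bonded in turn to C6, a methylene end with the formal negative charge and with no other group on it. In the right molecule C2 and C3 share the triple bond. C2 carries a methylene arm that leads to an oxygen of the methyl carbonate group, and C3 carries only its hydrogen.

Now, which ends can meet? We have two ends on each molecule, and that gives a fork with two pairings. One of them we write as `Fc1ccc([C:8]#[N+:4][CH2-:6])cc1.COC(=O)OC[C:2]#[CH:3]>>COC(=O)OC[C:2]1=[CH:3][CH2:6][N:4]=[C:8]1c1ccc(F)cc1`. In this drawing C8-C2 forms and C6-C3 forms, and we call it the substituted carbon at substituted carbon path. The other we write as `Fc1ccc([C:8]#[N+:4][CH2-:6])cc1.COC(=O)OC[C:2]#[CH:3]>>COC(=O)OC[C:2]1=[CH:3][C:8](c2ccc(F)cc2)=[N:4][CH2:6]1`. In that drawing C8-C3 forms and C6-C2 forms, and we call it the substituted carbon at unsubstituted carbon path. Either way the product is a ring of five atoms that carries the fluorophenyl ring and the carbonate arm. In both drawings C2-C3 drops to a double bond, and so does N4-C8.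

Here a forecaster reasoned from the drawings alone. The forecaster reasoned that the left molecule would react through its highest occupied orbital. It thought that this orbital would have its larger coefficient on the aryl-bearing C8. The forecaster expected that the accepting orbital of the right molecule would be polarized by the pull of the oxygen-bearing arm on C2 and would have its larger coefficient on C3. The forecaster argued that the best orbital match would therefore join C8 to C3 and C6 to C2. It judged that bringing C8 up to the substituted C2 would cost something and that pairing C8 with the bare C3 would avoid this cost. The forecaster expected that the substituted carbon at unsubstituted carbon path would have the lower barrier.

Read every energy as electronic energy at ωB97M-V/def2-TZVP on geometries from B3LYP-D3(BJ)/def2-SVP in the gas phase unless the sentence names something else, and every barrier as measured from the separated molecules. The blind forecast that the substituted carbon at unsubstituted carbon path would have the lower barrier does not hold: the barrier in electronic energy above the separated molecules at ωB97M-V/def2-TZVP//B3LYP-D3(BJ)/def2-SVP in the gas phase on the substituted carbon at unsubstituted carbon path, 6.2 kcal/mol, and that on the substituted carbon at substituted carbon path, 5.4 kcal/mol, are about the same.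

Now we walk each path up to its transition state and ask how far the new bonds have come. We need a second convention for that: the bond orders are of Wiberg's kind, in the IAO basis, at B3LYP-D3(BJ)/def2-SVP. Take the pairing of C8 with C2: C8-C2 has made 17% of its change in bond order at the transition state of the substituted carbon at substituted carbon path, and C6-C3 has made 21% of its change in bond order. Take the other pairing, C8 with C3: C8-C3 has made 19% of its change in bond order at the transition state of the substituted carbon at unsubstituted carbon path, and C6-C2 has made 17% of its change in bond order.

Both barriers are counted from the same separated molecules, and we can set them side by side. Doing that, the barrier in electronic energy above the separated molecules at ωB97M-V/def2-TZVP//B3LYP-D3(BJ)/def2-SVP in the gas phase of the substituted carbon at substituted carbon path and that of the substituted carbon at unsubstituted carbon path lie 0.8 kcal/mol apart, which counts as about the same. The substituted carbon at substituted carbon path and the substituted carbon at unsubstituted carbon path lie too close to name a winner.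

What can we say of the two transition states as structures? We begin with the forming bonds as a pair: the mean share of their change in bond order that the two forming bonds have made at the transition state of the substituted carbon at unsubstituted carbon path, 18%, and that at the transition state of the substituted carbon at substituted carbon path, 19%, are about the same. Next we ask how evenly the two bonds of each path advance: the synchronicity at the transition state of the substituted carbon at substituted carbon path, 0.88, is smaller than that at the transition state of the substituted carbon at unsubstituted carbon path, 0.95. And for their place along the path, the transition state is early in both paths.

Now to the other end of each path, the finished rings. For the ring with C8 bonded to C2, the calculation has a reaction energy of -97.9 kcal/mol in electronic energy between the separate, relaxed molecules of the two sides at ωB97M-V/def2-TZVP//B3LYP-D3(BJ)/def2-SVP in the gas phase on the substituted carbon at substituted carbon path. For the ring with C8 bonded to C3, we write down a reaction energy of -98.9 kcal/mol in electronic energy between the separate, relaxed molecules of the two sides at ωB97M-V/def2-TZVP//B3LYP-D3(BJ)/def2-SVP in the gas phase on the substituted carbon at unsubstituted carbon path.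

One line remains for the board. The barrier in electronic energy above the separated molecules at B3LYP-D3(BJ)/def2-SVP in the gas phase on the substituted carbon at unsubstituted carbon path, 3.2 kcal/mol, and that on the substituted carbon at substituted carbon path, 2.5 kcal/mol, are about the same.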